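`C[N@+:7](c1ccco1)([CH2:5][C:6]#[CH:8])[O-:9]>>C[N:7](c1ccco1)[O:9][CH:8]=[C:6]=[CH2:5]`

`C[N@+:7](Cc1ccccc1)([CH2:5][C:6]#[CH:8])[O-:9]>>C[N:7](Cc1ccccc1)[O:9][CH:8]=[C:6]=[CH2:5]`

The two reactions drawn here belong to one class: read from left to right, each is a [2,3] shift of propargylamine N-oxides to O-allenyl hydroxylamines.

What stays the same in both reactions, the 2-furyl member and the benzyl member, is the reacting core. N7 carries a positive formal charge and four substituents: a methyl group, the oxygen O9 with a negative formal charge, the methylene carbon C5 of a propargyl chain, and one further group. In that chain C5 is bonded to C6, and C6 is joined by a triple bond to the terminal carbon C8, which bears one hydrogen. In both reactions the new bond C8-O9 forms and C5-N7 breaks, while N7 and O9 stay bonded to each other. In the same step C6-C5 rises to a double bond, and C8-C6, drawn triple in the reactant, is drawn double in the product. The one group that is changed is the further substituent, and it sits directly on N7, an atom that loses a bond. In the 2-furyl member it is a furan ring, attached through the ring carbon beside the ring oxygen; in the benzyl member it is a methylene carbon bearing a phenyl ring. Each product has a neutral N7 bearing the methyl group, the varied group and O9, and O9 is bonded to C8 of an allene unit running through C6 to a terminal methylene at C5.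

For either member a barrier is the height above the reactant at its lowest located minimum; gaps of 1.0 kcal/mol or less are left uncalled; each structure is optimised at B3LYP-D3(BJ)/def2-SVP, and the harmonic frequencies are computed on it at the same level; the level and the medium stay the same throughout: B3LYP-D3(BJ)/def2-SVP, in the gas phase; a zero-point-corrected energy holds the electronic energy and the zero-point energy of the harmonic vibrations. In electronic energy the barrier is 10.8 kcal/mol for the 2-furyl member and 17.2 kcal/mol for the benzyl member; the 2-furyl member's is the lower by 6.4 kcal/mol. The 2-furyl member's barrier stands at 9.1 kcal/mol and the benzyl member's at 15.5 kcal/mol in the zero-point-corrected energy: the 2-furyl member has the lower barrier, by 6.4 kcal/mol. From electronic energy to the zero-point-corrected energy the 2-furyl member's barrier moves by -1.7 kcal/mol and the benzyl member's by -1.7 kcal/mol: taken as the benzyl member's barrier less the 2-furyl member's, the gap is +6.4 kcal/mol before the change and after, the same to the tenth. Taking the counted pairs of the class together, 46 pairs of 36 reactions, by size, the median move is 1.7 kcal/mol for a barrier and 0.1 kcal/mol for a gap, and eight gaps of ten move by 0.1 kcal/mol or less; taken over the 18 pairs whose gap is called in electronic energy: the same order in the zero-point-corrected energy in 16, the other order in none, too close to call in 2; this pair is one of those counted. As for a further pair of this class, the gap in the zero-point-corrected energy is estimated as the gap in electronic energy, plus or minus 0.1 kcal/mol in eight cases of ten; the barriers themselves move at least twice as far: 1.7 kcal/mol in the median against 0.1 kcal/mol; these numbers are on the change of the kind of energy alone, not on how true the harmonic treatment is. The gap of this pair moves by 0.0 kcal/mol, which lies within the 0.1 kcal/mol that covers eight cases of ten; and the order stands: the lower barrier is the 2-furyl member's in electronic energy and in the zero-point-corrected energy.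

How often such an estimate holds was counted on some computed cases of the class; for further cases it may hold less often.

Outside that comparison, on the same geometries, the more reliable ωB97M-V/def2-TZVP gives electronic barriers of 21.1 kcal/mol for the 2-furyl member and 26.0 kcal/mol for the benzyl member.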